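The bonds to be made in `C[c:6]1[n:5][n:4][cH:7][n:8][n:3]1.CC/[CH:2]=[CH:11]/C>>CC[C@@H:2]1[C@@:6]2(C)[N:5]=[N:4][C@H:7]([N:8]=[N:3]2)[C@H:11]1C` are C6-C2 and C7-C11; no bond is lost outright, and every atom of both partners stays in the product. The partner on the left is a tetrazine, a six-membered ring of four nitrogens and two carbons in the sequence C6, N5, N4, C7, N8, N3. C6 bears a methyl group and C7 a hydrogen, and the ring nitrogens carry no substituents. The two ring carbons stand opposite each other, with the pair N5 and N4 on one side and the pair N3 and N8 on the other. The partner on the right is an alkene whose double bond joins C2, which bears an ethyl group, to C11, which bears a methyl group, and each of these two carbons also carries one hydrogen, which it keeps. Both partners have different groups at their two ends, so two pairings of the ends are open. The step as drawn joins the ethyl-bearing C2 to the methyl-bearing C6, and the methyl-bearing C11 to C7. In the product C6 is bonded to N3, N5, C2 and its methyl group, and C7 to N4, N8, C11 and its hydrogen. The product is bicyclic: the bridgeheads C6 and C7 are linked by three two-atom bridges, N5-N4, N3-N8 and C2-C11. Any two of these bridges form a six-membered ring with the bridgeheads, which gives three such rings. C2, C6, C7 and C11 are all stereocentres as drawn. Energies are electronic, at B3LYP-D3(BJ)/def2-SVP; the barrier is counted from the complex of the two partners; each number in a solvent rests on single points at the gas-phase geometries and is set against the gas phase; 0.5 kcal/mol or less counts as about the same. The calculation gives a barrier of 17.7 kcal/mol in the gas phase for this step. In acetonitrile the conductor-like model lowers the barrier by 2.2 kcal/mol and SMD lowers it by 0.9 kcal/mol. In toluene the conductor-like model lowers the barrier by 1.1 kcal/mol and SMD raises it by 1.0 kcal/mol. In the conductor-like model the barrier comes out 1.1 kcal/mol lower in acetonitrile than in toluene. The charges are IAO charges. The labelled atoms are the six ring atoms C6, N5, N4, C7, N8 and N3 and the two alkene carbons C2 and C11; at them C6-C2 and C7-C11 form, C2-C11, C6-N3, C6-N5, N4-C7 and N8-C7 drop to single bonds, and N3-N8 and N5-N4 rise to double bonds. At the transition state the labelled atoms bear 0.11 e less charge, signs aside, than at the reactant end of the path. Take 100 steps computed alike whose labelled atoms bear over 0.10 e less charge, signs aside, at the transition state: acetonitrile in the conductor-like model lowers the barrier in 31 of them, leaves it about the same in 36 and raises it in 33; this step is among the 31 with the lower barrier; in SMD acetonitrile lowers this step's barrier.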